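As drawn, the diene `[CH2:3]=[CH:6]/[CH:9]=[CH:2]/Cl` carries a chlorine on its terminal carbon C2, while the other terminus, C3, is an unsubstituted methylene end. The alkene partner `CO/[CH:1]=[CH:8]/C#N` bears a methoxy group on C1 and a cyano group on C8. Two new bonds are needed to reach `CO[C@@H:1]1[CH2:3][CH:6]=[CH:9][C@@H:2](Cl)[C@H:8]1C#N`: C3-C1 forms and C2-C8 forms. C3-C6, C9-C2 and C1-C8 each drop to a single bond, and C6-C9 rises to a double bond. The reacting atoms form a ring of six atoms at the endo transition state. In the product the methoxy, cyano and chlorine substituents stand on three neighbouring ring carbons.

The forecaster reasoned that the methoxy group pushes and the cyano group pulls on the same double bond, so that the alkene should be somewhat deactivated in both senses. It reasoned that chlorine would activate the diene only mildly. With no strongly accelerating substituent on either partner, the climb was expected to be that of an ordinary cycloaddition of this kind. The forecaster thought that trading two pi bonds for two sigma bonds should release much energy. It expected the lost conjugation of the alkene partner and the three adjacent substituents to trim that release somewhat.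

The convention for the energies comes next: unless something else is named, an energy here is an electronic energy at ωB97M-V/def2-TZVP on geometries from B3LYP-D3(BJ)/def2-SVP in the gas phase, and a barrier is counted from the separated molecules. For the saddle point the calculation finds a barrier of 26.9 kcal/mol in electronic energy above the separated molecules at ωB97M-V/def2-TZVP//B3LYP-D3(BJ)/def2-SVP in the gas phase. On the height of the climb, the blind forecast of 24.5 kcal/mol for the barrier in electronic energy above the separated molecules at ωB97M-V/def2-TZVP//B3LYP-D3(BJ)/def2-SVP in the gas phase lies 2.4 kcal/mol under the calculated value. The ring closure as a whole comes with a reaction energy of -39.3 kcal/mol in electronic energy between the separate, relaxed molecules of the two sides at ωB97M-V/def2-TZVP//B3LYP-D3(BJ)/def2-SVP in the gas phase. The blind forecast of -36.0 kcal/mol for the reaction energy in electronic energy between the separate, relaxed molecules of the two sides at ωB97M-V/def2-TZVP//B3LYP-D3(BJ)/def2-SVP in the gas phase lies 3.3 kcal/mol over the calculated value. The same saddle point can be quoted with other numbers: keeping the structures of the saddle point and of the minima on both sides as B3LYP-D3(BJ)/def2-SVP gave them, the barrier in electronic energy above the separated molecules in the gas phase is 20.7 kcal/mol at B3LYP-D3(BJ)/def2-SVP, 31.9 kcal/mol at B3LYP/6-31G(d), 28.7 kcal/mol at ωB97X-D/def2-TZVP and 26.9 kcal/mol at ωB97M-V/def2-TZVP. Two of these shifts are given against the level of the geometry: set against B3LYP-D3(BJ)/def2-SVP, B3LYP/6-31G(d)//B3LYP-D3(BJ)/def2-SVP raises the barrier, counted from the separated molecules, by 11.2 kcal/mol, both in electronic energy in the gas phase. Likewise, set against B3LYP-D3(BJ)/def2-SVP, ωB97X-D/def2-TZVP//B3LYP-D3(BJ)/def2-SVP raises the barrier, counted from the separated molecules, by 8.0 kcal/mol, both in electronic energy in the gas phase.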